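The forecaster's first thought went to the drawing: `C[CH2:5][OH:7].CCC/[CH:8]=[N:2]/C>>C[CH:5]=[O:7].CCC[CH2:8][NH:2]C`. The step drawn here, read from left to right, is an uncatalysed transfer of two hydrogens from an alcohol to an imine. Here partner A is `C[CH2:5][OH:7]`, which bears H5, H7, C5 and O7, and partner B is `CCC/[CH:8]=[N:2]/C`, which bears N2 and C8.

Which atoms are involved? In partner A, C5 carries H5 and O7 carries H7. In partner B, a double bond joins C8 to N2. Across the arrow, H5 moves from C5 to C8 and H7 moves from O7 to N2. The new bonds H5-C8 and H7-N2 form, and H5-C5 and O7-H7 break. In the drawing, C5-O7 rises to a double bond and C8-N2 drops to a single bond. The right side holds `CC=O` and `CCCCNC`.

What would this transfer cost? The forecaster reasoned that no metal or acid was present to polarize either partner. It reasoned that the hydride-like motion of H5 and the proton-like motion of H7 would have to be coupled directly through the cycle. The forecaster argued that the bond from C5 to H5 would be strong. It also argued that H5 would have to travel between two carbons with poor overlap. The forecaster concluded that the step would be costly.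

Where would the two hydrogens stand at the saddle point? The forecaster expected H5-C5 to be clearly stretched. It pictured the motion of H5 as the more advanced of the two. The forecaster reasoned that the motion of H7 would trail slightly because O7-H7 would be strong and N2 would become basic only as its double bond to C8 broke, but the second premise is mistaken, as an imine nitrogen is already basic through its lone pair.

What would the saddle point look like as a whole? The forecaster judged that it would be balanced and near-synchronous. It concluded that the transition state would resemble neither end and would be central.

How high does the calculation place the step? As to the energy convention, energies are given in electronic energy at ωB97X-D/def2-TZVP//B3LYP-D3(BJ)/def2-SVP in the gas phase and a barrier is counted from the complex of the two partners, unless something else is named. The drawn change comes out as a reaction energy that comes to 0.0 kcal/mol between the minima at the two ends of the path, in electronic energy at ωB97X-D/def2-TZVP//B3LYP-D3(BJ)/def2-SVP in the gas phase. Bending the two molecules into their saddle-point shapes has a price on each side, and the electronic distortion energy of partner B at B3LYP-D3(BJ)/def2-SVP in the gas phase, 11.3 kcal/mol, is smaller than that of partner A, 61.7 kcal/mol. The 61.7 kcal/mol of electronic energy to distort partner A, the 11.3 kcal/mol of electronic energy to distort partner B and the electronic interaction energy of -53.5 kcal/mol between them add up to the barrier of 19.5 kcal/mol in electronic energy above the separated molecules at B3LYP-D3(BJ)/def2-SVP in the gas phase. For the step itself, the calculation reaches a barrier that comes to 36.2 kcal/mol above the complex of the two partners, in electronic energy at ωB97X-D/def2-TZVP//B3LYP-D3(BJ)/def2-SVP in the gas phase. The blind forecast of 38.0 kcal/mol for the barrier in electronic energy above the complex of the two partners at ωB97X-D/def2-TZVP//B3LYP-D3(BJ)/def2-SVP in the gas phase turned out 1.8 kcal/mol too high, which counts as a hit.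

How far have the two departing hydrogens moved? On the carbon side, the optimised structures have H5-C5 at 1.11 Å at the reactant end of the path and H5-C5 at 1.28 Å at the transition state. The forecast of 1.36 Å for H5-C5 turned out 0.08 Å too long, which counts as a hit. On the oxygen side, the path shows O7-H7 at 0.98 Å at the reactant end of the path and O7-H7 at 1.36 Å at the transition state. The forecast of 1.20 Å for O7-H7 turned out 0.16 Å too short.

What of the bonds that receive them? At C8, the computed path has H5-C8 at 1.53 Å and H5-C8 at 1.12 Å at the product end of the path. At N2, it has H7-N2 at 1.15 Å at the transition state and H7-N2 at 1.02 Å at the product end of the path.

How far has each bond come at the saddle point? For this question, charges are IAO charges and bond orders are Wiberg bond orders in the IAO basis, at B3LYP-D3(BJ)/def2-SVP. The bond order of H7-N2 at the transition state, 0.60, is larger than that of H5-C8, 0.33, and the bond order of O7-H7 at the transition state, 0.29, is smaller than that of H5-C5, 0.59. The two bonds between heavy atoms show a bond order of 1.29 for C5-O7 at the transition state and a bond order of 1.41 for C8-N2. H5-C5 has made 38% of its change in bond order, and H5-C8 has made 35% of its change in bond order. O7-H7 has made 63% of its change in bond order, and H7-N2 has made 62% of its change in bond order. The forecast that the motion of H5 would be the more advanced does not hold: H7 is ahead. Over the whole cycle of atoms, on average the four forming and breaking bonds stand at 50% of their change in bond order, and the computed structure has a synchronicity of 0.82 at the transition state. Charge also shifts slightly between the molecules: partner B has given up 0.04 e of charge at the transition state, and partner A has taken up 0.04 e of charge at the transition state. Along the computed route, the path has a single stage.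

On the overall look of the saddle point, the blind forecast that the transition state would be central holds: this is a central transition state.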